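`C[Si](C)(C)OC[C@:8]1(F)[N:2]=[N:5]1>>C[Si](C)(C)OC[C:8]F.[N:2]#[N:5]`

`CN(C)C(=O)C[C@@:8]1([F:1])[N:2]=[N:5]1>>CN(C)C(=O)C[C:8][F:1].[N:2]#[N:5]`

Each of the two reactions drawn here, read from left to right, is a loss of dinitrogen from a diazirine to a carbene.

The two structures differ in one group: in the trimethylsiloxy member it is joined through an oxygen that carries the silicon with its three methyl groups, and in the dimethylcarbamoyl member through a carbonyl carbon that carries a nitrogen with two methyl groups. Everything else in the drawings is common to both. Each reactant holds a three-membered diazirine ring. The ring consists of the carbon C8 and the two nitrogens N2 and N5, with a double bond between the nitrogens. C8 also carries a fluorine and a methylene carbon. Two bonds break in each reaction, C8-N2 and C8-N5, and no bond forms. The bond between N2 and N5, double in the ring, is triple in the product. The fluorine and the methylene carbon remain on C8, which ends with two bonds. The methylene carbon is next to C8, a reacting atom, and has no drawn bond change of its own. The varied group sits one atom further off, on that methylene carbon, and its bonds are the same on both sides of each drawing. The products are dinitrogen and, from each member, a carbene centred on C8.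

Which barrier is the lower is said only for gaps over 1.0 kcal/mol; either member's barrier starts from the reactant at its lowest located minimum; both kinds of energy rest on the geometries computed at B3LYP-D3(BJ)/def2-SVP, and the harmonic frequencies are computed there too; every barrier below is computed at B3LYP-D3(BJ)/def2-SVP in the gas phase; for the free energies every molecule counts as an ideal gas at 1 atm and 298.15 K.

The trimethylsiloxy member comes to a barrier of 34.2 kcal/mol in electronic energy, the dimethylcarbamoyl member to one of 36.0 kcal/mol; the gap is 1.8 kcal/mol, and the lower barrier is the trimethylsiloxy member's.

In free energy, the trimethylsiloxy member has a barrier of 31.8 kcal/mol and the dimethylcarbamoyl member one of 33.5 kcal/mol; between the two lies a gap of 1.7 kcal/mol, the trimethylsiloxy member being the lower.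

Between electronic energy and free energy the two barriers move by -2.4 kcal/mol (the trimethylsiloxy member) and -2.5 kcal/mol (the dimethylcarbamoyl member); the dimethylcarbamoyl member's barrier less the trimethylsiloxy member's makes a gap of +1.8 kcal/mol before the change and of +1.7 kcal/mol after, a move of 0.1 kcal/mol.

Among 102 counted pairs that 78 reactions of the class form, a barrier's move has a median size of 2.3 kcal/mol, a gap's move one of 0.5 kcal/mol, and eight of ten gaps move by no more than 1.2 kcal/mol; where the gap is called in electronic energy, in 60 pairs, the order holds in free energy in 50, turns in none and is too close to call in 10; this pair is one of those counted.

Should a further pair of this class come up, the gap in electronic energy stands for the gap in free energy, give or take 1.2 kcal/mol in eight cases of ten; a barrier by itself moves by 2.3 kcal/mol in the median, at least twice as far as a gap (0.5 kcal/mol); these numbers are on the change of the kind of energy alone, not on how true the harmonic treatment is.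

Worked on this pair: a move of 0.1 kcal/mol, within the 1.2 kcal/mol that eight of ten keep; the pair's order holds: the trimethylsiloxy member has the lower barrier in electronic energy and in free energy.

How often such an estimate holds was counted on some computed cases of the class; for further cases it may hold less often.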